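`Brc1ccc([C:7]#[N+:1][CH2-:8])cc1.Fc1cc(F)cc([C:5]#[N:2])c1`

A phenyl ring with bromine para to the point of attachment sits on C7 of the ylide `[CH2-][N+]#Cc1ccc(Br)cc1`, and a phenyl ring with two fluorines, both meta to the point of attachment, sits on C5 of the nitrile `N#Cc1cc(F)cc(F)c1`. Both rings carry hydrogen at their ortho positions. The labelled reaction is `Brc1ccc([C:7]#[N+:1][CH2-:8])cc1.Fc1cc(F)cc([C:5]#[N:2])c1>>Fc1cc(F)cc([C:5]2=[N:2][CH2:8][N:1]=[C:7]2c2ccc(Br)cc2)c1`. As drawn, from left to right, this step is a 1,3-dipolar cycloaddition of a nitrile ylide to a cyano group. In the ylide, C7 has a triple bond to N1 and holds no hydrogen. N1 bears the formal plus charge and stands between C7 and C8. C8 is a methylene end with two hydrogens and the formal minus charge. In the nitrile, C5 is the cyano carbon and N2 is the cyano nitrogen, which has no substituent of its own. Two bonds form: C7-C5 joins the two aryl-bearing carbons, and C8-N2 joins the methylene end to the cyano nitrogen. C5-N2, triple on the left, is drawn double on the right, and the carbon-nitrogen triple bond of the ylide is drawn double as well. The formal charges on N1 and C8 are gone in the product `Fc1cc(F)cc([C:5]2=[N:2][CH2:8][N:1]=[C:7]2c2ccc(Br)cc2)c1`, a five-membered ring in which C8 stands between N1 and N2 and the aryl-bearing carbons C5 and C7 are neighbours. No structure was relaxed in a solvent model: each such model acts on the gas-phase geometries as they are; each barrier stands above the separated molecules; every barrier here is an electronic energy at B3LYP-D3(BJ)/def2-SVP. For this step a barrier of 2.8 kcal/mol in the gas phase stands beside one of 4.6 kcal/mol in a conductor-like polarizable continuum model of acetonitrile: a change of +1.8 kcal/mol. Across the 34 steps counted in this class, the same change of medium shifts the barrier by +2.0 kcal/mol in the median, and by +0.4 kcal/mol to +3.8 kcal/mol in eight of ten; this step, itself counted, lies within that span. With a further step of the class in view, add 2.0 kcal/mol to its barrier in the gas phase to estimate the one in the conductor-like model of acetonitrile, the margin being 1.8 kcal/mol, the span's greatest distance from the median; no error of a continuum model is in that margin, only the spread of the shift; at 1.8 kcal/mol the margin is over half of the median's 2.0 kcal/mol: the rule says which way the barrier shifts rather than how far. For the step at hand, 2.8 kcal/mol plus 2.0 kcal/mol gives 4.8 kcal/mol, while the conductor-like model of acetonitrile gives 4.6 kcal/mol, so that 0.2 kcal/mol lies between the two, inside the margin; the barrier in the gas phase, left as it is, lies 1.8 kcal/mol from the value computed in the conductor-like model of acetonitrile.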